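`CC(=O)C(C)(C)[c:7]1[n:9][s:3][c:6](=O)[o:4]1>>CC(=O)C(C)(C)[C:7]#[N+:9][S-:3].O=[C:6]=[O:4]`

`CC(C)(C1CCCC1)[c:7]1[n:9][s:3][c:6](=O)[o:4]1>>CC(C)(C1CCCC1)[C:7]#[N+:9][S-:3].O=[C:6]=[O:4]`

Taken from left to right as drawn, the one reaction is a loss of carbon dioxide from a 1,3,4-oxathiazol-2-one to a nitrile sulfide and so is the other.

The acetyl member has an acetyl group where the cyclopentyl member has a cyclopentyl ring, and that is the single change between the two. On the left-hand side of each reaction stands one molecule, built on a five-membered ring of two carbons, oxygen, sulfur and nitrogen, with a carbonyl oxygen on one ring carbon. On the right-hand side stand two molecules: the nitrile sulfide and carbon dioxide. Two ring bonds are gone on the right-hand side, C7-O4 and S3-C6, in both members. C6, O4 and the carbonyl oxygen make up the carbon dioxide, where C6-O4 rises to a double bond. In the nitrile sulfide, C7-N9 is drawn as a triple bond, with a positive formal charge on N9 and a negative one on S3. The changed group is bonded to a carbon that also bears two methyl groups, and that carbon is bonded to C7. On both sides the group therefore sits one carbon away from C7, on none of the atoms whose bonds change and next to none of them.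

Lower means more negative or less positive, and a lower member is named only where the two differ by more than 1.0 kcal/mol; the four reaction energies are electronic energies, computed for the gas phase; structures are not part of the comparison: reactants and products are those optimised at B3LYP-D3(BJ)/def2-SVP for both levels; for both members the reaction energy is taken between the separate, relaxed molecules of the two sides, right-hand side less left-hand side.

For the reaction energy at B3LYP/def2-SVP the calculation returns 10.9 kcal/mol for the acetyl member and 8.6 kcal/mol for the cyclopentyl member: a difference of 2.3 kcal/mol, and the cyclopentyl member lies lower.

At B3LYP-D3(BJ)/def2-SVP, 16.4 kcal/mol is computed as the reaction energy of the acetyl member, 14.1 kcal/mol as that of the cyclopentyl member; the cyclopentyl member's reaction energy is the lower of the two, by 2.3 kcal/mol.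

The difference, the cyclopentyl member's reaction energy less the acetyl member's, is itself a reaction energy: that of a formal exchange, the cyclopentyl member's reaction run forwards and the acetyl member's run backwards.

On going from B3LYP/def2-SVP to B3LYP-D3(BJ)/def2-SVP the reaction energy of the acetyl member shifts by +5.5 kcal/mol, the one of the cyclopentyl member by +5.5 kcal/mol; the difference is -2.3 kcal/mol both times: unchanged to the tenth.

Within the class (189 counted pairs from 157 reactions), by size, reaction energies shift by 4.9 kcal/mol in the median and differences change by 0.1 kcal/mol; eight in ten differences change by no more than 0.3 kcal/mol; for the 47 pairs that can be ranked at B3LYP/def2-SVP, the ranking at B3LYP-D3(BJ)/def2-SVP is the same in 41, reversed in none and too close to call in 6; that count includes this pair.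

If a further pair from the class is to be judged, the difference at B3LYP/def2-SVP is kept as the estimate at B3LYP-D3(BJ)/def2-SVP, with 0.3 kcal/mol either way covering eight cases out of ten; the ranking is kept in 41 of 47 ranked pairs; single reaction energies are shifted at least twice as much, 4.9 kcal/mol against 0.1 kcal/mol in the median; the counts compare one setting with the other and give no verdict on either level.

In this pair the difference is the same to the tenth at both settings, within the rule's 0.3 kcal/mol; the ranking is the same both times: the cyclopentyl member lies lower at B3LYP/def2-SVP and at B3LYP-D3(BJ)/def2-SVP.

How often such an estimate holds was counted on some computed cases of the class; for further cases it may hold less often.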